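Study note, starting with the drawing, labels on: `C[N+:5](C)([O-:2])[CH2:3]/[CH:7]=[CH:1]/c1ccc(Br)cc1>>C[N:5](C)[O:2][C@H:1](c1ccc(Br)cc1)[CH:7]=[CH2:3]`. As drawn, from left to right, this step is a [2,3]-Meisenheimer rearrangement of an allylic amine oxide.

On the reactant side, `C[N+:5](C)([O-:2])[CH2:3]/[CH:7]=[CH:1]/c1ccc(Br)cc1`, N5 carries the formal positive charge and O2, bonded to it, carries the formal negative one. Two methyl groups also sit on N5, and its third carbon neighbour is the methylene carbon C3. C3 is attached to C7, and C7 is joined to C1 by a double bond, drawn trans. At the other end of that double bond, C1 bears a para-bromophenyl group and one hydrogen.

The product side, `[CH2:3]=[CH:7][C@H:1]([O:2][N:5](C)C)c1ccc(Br)cc1`, is also a single molecule, and it is drawn with neither formal charge. C1-O2 is the new bond, and C3-N5 breaks. The oxygen atom now bridges N5 and C1, while the methylene carbon has lost its link to nitrogen.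

C7-C3 rises to a double bond and C1-C7 drops to a single bond. C3 is now the terminal carbon of a vinyl group. C1 was an alkene carbon on the reactant side. On the product side it is a stereocentre, drawn with one specific configuration.

For both reaction energies the reactant side's energy is taken off the product side's: a difference between the reactant and the product, each at its lowest located minimum; the class is one in which one molecule becomes another; the geometries, the harmonic frequencies and the energies all come from one level, B3LYP-D3(BJ)/def2-SVP in the gas phase. The correction of this step is -1.0 kcal/mol: its reaction energy is -11.4 kcal/mol in electronic energy and -12.4 kcal/mol with zero-point energy. Zero-point energy is what vibrations hold even at absolute zero; the number of molecules stays the same, so no free motion is traded for vibration: the correction comes from vibrations that have grown stiffer or softer. Over all 14,077 computed steps in which one molecule becomes another, whatever their class, none larger than 26 non-hydrogen atoms, the median correction is 0.0 kcal/mol, four in five from -0.9 kcal/mol to +1.8 kcal/mol; where no class is known, nothing is added to the electronic reaction energy; keep a margin of 1.8 kcal/mol. Counting this class alone, 33 steps give a median correction of -0.7 kcal/mol, four in five between -1.0 kcal/mol and -0.1 kcal/mol; this step lies at the lower end of that range. On a further step of the class the estimate of the reaction energy with zero-point energy is its electronic reaction energy less 0.7 kcal/mol, give or take 0.6 kcal/mol, that range's farthest reach from its median; such a margin covers the correction alone and says nothing of how accurate either reaction energy is. On this step the coarser rule adds nothing: -11.4 kcal/mol against -12.4 kcal/mol computed, 1.0 kcal/mol apart, inside the coarser rule's margin of 1.8 kcal/mol. With the class's median instead, -11.4 kcal/mol less 0.7 kcal/mol makes -12.1 kcal/mol, 0.3 kcal/mol away from the computed -12.4 kcal/mol, inside the class's margin of 0.6 kcal/mol; on this step the class's rule is the closer of the two.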